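`C[Si:7](C)(C)[C@H:2]1[CH:3]=[CH:1][CH:4]=[C:9]1C(F)F>>C[Si:7](C)(C)[C@@:9]1(C(F)F)[CH:2]=[CH:3][CH:1]=[CH:4]1`

`C[Si:7](C)(C)[C@@H:2]1[CH:3]=[CH:1][CH:4]=[C:9]1c1ccco1>>C[Si:7](C)(C)[C@:9]1(c2ccco2)[CH:2]=[CH:3][CH:1]=[CH:4]1`

Each of the two reactions drawn here, read from left to right, is a [1,5]-sigmatropic shift of a silyl group around a cyclopentadiene ring.

The single change between the two structures is the group on C9: the difluoromethyl member has a difluoromethyl group there, a carbon bearing two fluorines and one hydrogen, and the 2-furyl member has a 2-furyl ring, attached through the carbon beside the ring oxygen. Each starting molecule is a cyclopentadiene with a trimethylsilyl group on its one saturated ring carbon. That carbon is C2, which also carries a hydrogen and has C3 and C9 as its ring neighbours. The ring double bonds are drawn at C1-C3 and C9-C4. The same bonds change in both members: Si7-C9 forms and Si7-C2 breaks. Around the ring, C2-C3 rises to a double bond, C4-C1 rises to a double bond, C9-C4 drops to a single bond and C1-C3 drops to a single bond. The varied group sits directly on C9, the atom that gains the bond to silicon, and C9 is bonded to C2, the atom that loses it. Each product is again a cyclopentadiene, now with C9 as its saturated ring carbon, bearing the trimethylsilyl group and the varied group side by side.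

No structure is optimised anew for either level: the geometries are those of B3LYP-D3(BJ)/def2-SVP; the kind of energy and the medium stay the same throughout: electronic energy, in the gas phase; both members' barriers are counted from the reactant at its lowest located minimum; gaps of 1.0 kcal/mol or less are left uncalled.

For the difluoromethyl member the barrier at B3LYP/def2-SVP is 17.5 kcal/mol, for the 2-furyl member it is 18.6 kcal/mol; the difluoromethyl member's is the lower by 1.1 kcal/mol.

The difluoromethyl member's barrier stands at 16.4 kcal/mol and the 2-furyl member's at 17.4 kcal/mol at B3LYP-D3(BJ)/def2-SVP; with 1.0 kcal/mol between the two, the barriers are too close to call.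

From B3LYP/def2-SVP to B3LYP-D3(BJ)/def2-SVP the difluoromethyl member's barrier moves by -1.1 kcal/mol and the 2-furyl member's by -1.2 kcal/mol; taken as the 2-furyl member's barrier less the difluoromethyl member's, the gap is +1.1 kcal/mol at B3LYP/def2-SVP and +1.0 kcal/mol at B3LYP-D3(BJ)/def2-SVP, a move of 0.1 kcal/mol.

Over 132 counted pairs, made of 107 reactions of this class, a gap moves by 0.4 kcal/mol in the median where a barrier moves by 0.8 kcal/mol (sizes alone), and by 0.6 kcal/mol or less in eight pairs of ten; the order that is called at B3LYP/def2-SVP, in 102 pairs, stands at B3LYP-D3(BJ)/def2-SVP in 94, is turned round in none and is too close to call in 8; this pair is among those counted.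

Where a further pair of the class comes in, take the gap at B3LYP/def2-SVP as the estimate of the gap at B3LYP-D3(BJ)/def2-SVP, usually to within 0.6 kcal/mol; a barrier by itself moves by 0.8 kcal/mol in the median, at least twice as far as a gap (0.4 kcal/mol); none of these numbers says how accurate either level is.

For this pair the gap's move is 0.1 kcal/mol: within the 0.6 kcal/mol that covers eight cases of ten; the order of the two is called at B3LYP/def2-SVP and too close to call at B3LYP-D3(BJ)/def2-SVP.

How often such an estimate holds was counted on some computed cases of the class; for further cases it may hold less often.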